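At the saddle point of this step, which atoms are actually moving? Let us put the reaction on the board: `C[C:5]#[CH:7].Fc1c(F)c(F)c([S:6][OH:8])c(F)c1F>>C/[CH:5]=[CH:7]/[S@:6](c1c(F)c(F)c(F)c(F)c1F)=[O:8]`. The step drawn here, read from left to right, is a syn addition of a sulfenic acid to an alkyne over five centres, giving the vinyl sulfoxide. Partner A is `[CH:7]#[C:5]C`, which bears C5 and C7, and partner B is `[OH:8][S:6]c1c(F)c(F)c(F)c(F)c1F`, which bears H8, S6 and O8.

We read the structures before anything else. In partner A, C5 carries a methyl group and C7 carries a lone hydrogen, and the two are joined by a triple bond. In partner B, S6 carries a six-membered carbon ring with five fluorines on it, and it also holds O8, which holds H8. Comparing the two sides of the arrow, we count two bonds that form, C5-H8 and C7-S6, and one that breaks, O8-H8. In the product, C5 and C7 are joined by a double bond, with the former H8 on C5 and S6 on C7, and S6-O8 has gone from a single to a double bond. That leaves us three things to ask. How long are these bonds at the saddle point? How far has each one come? And which partner gives up electrons to the other?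

We start with the distances. The optimised structure has lengths of 1.39 Å for C5-H8 and 2.38 Å for C7-S6 and 1.21 Å for O8-H8 at the transition state. We write the end points beside them on the board: an O8-H8 distance of 0.98 Å at the reactant end of the path, a C5-H8 distance of 1.10 Å at the product end of the path and a C7-S6 distance of 1.81 Å.

For how far each bond has come, we need a common yardstick. The charges are IAO charges and the bond orders are of Wiberg's kind, in the IAO basis. On that footing, C5-H8 stands at 41% of its change in bond order at the transition state, C7-S6 stands at 42% of its change in bond order and O8-H8 stands at 42% of its change in bond order. Setting the two forming bonds side by side, the bond order of C5-H8 at the transition state, 0.39, and that of C7-S6, 0.37, are about the same. The three forming and breaking bonds have made 42% of their change in bond order on average at the transition state, and the saddle point is central.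

What about the hydrogen, which has to leave O8 and arrive at C5? Along the path O8-H8 and C5-H8 change together, and O8-H8 and C5-H8 are about equally far along at the transition state. Does the path pause anywhere on the way? The path runs in one stage.

Now the motion we opened with. The saddle point carries a single imaginary frequency of 1193i cm-1. Of the stretching of the three forming and breaking bonds in the imaginary mode, C5-H8 makes up 51%, and of the stretching of the three forming and breaking bonds in the imaginary mode, O8-H8 makes up 49%. The remaining bond gets its own line: of the stretching of the three forming and breaking bonds in the imaginary mode, C7-S6 makes up 0%.

Which partner gives electrons? Here the level is B3LYP-D3(BJ)/def2-SVP in the gas phase, energies are told in electronic energy and a barrier is measured from the complex of the two partners, save where something else is named. Looking at the frontier orbitals, the gap from the HOMO of partner A to the LUMO of partner B, 5.5 eV, is smaller than the gap from the HOMO of partner B to the LUMO of partner A, 8.0 eV. Looking at the charges, partner B has given up 0.10 e of charge at the transition state, and partner A has taken up 0.10 e of charge at the transition state. Atom by atom, we set 0.41 e on S6 at the reactant end of the path beside 0.69 e on S6 at the transition state, and 0.00 e on C5 at the reactant end of the path beside -0.14 e on C5 at the transition state.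

How high is the climb to this saddle point? The calculation gives a barrier of 22.5 kcal/mol at B3LYP-D3(BJ)/def2-SVP in the gas phase, in electronic energy, above the complex of the two partners. And where does the step end? The step closes with a reaction energy of -12.2 kcal/mol at B3LYP-D3(BJ)/def2-SVP in the gas phase, in electronic energy, between the minima at the two ends of the path.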